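The bonds to be made and broken are read from the labelled reaction, `CC(=O)OC[C:6]#[N+:4][CH-:7][C:3](C)=[CH2:8]>>CC(=O)OC[C:6]1=[N:4][CH:7]=[C:3](C)[CH2:8]1`. As drawn, from left to right, this step is a 1,5-electrocyclisation of a C-vinyl nitrile ylide. On the left stands `[CH2:8]=[C:3](C)[CH-:7][N+:4]#[C:6]COC(C)=O`, an open-chain molecule with a formal positive charge on N4 and a formal negative charge on C7. The atoms C6, N4, C7, C3 and C8 form a connected chain in that order, with the methylene carbon C8 at one end and the nitrile carbon C6 at the other. On the right stands `CC(=O)OC[C:6]1=[N:4][CH:7]=[C:3](C)[CH2:8]1`, a neutral molecule whose five-membered ring is built from these same five atoms. The new bond is C6-C8, a single bond that joins the two ends of the chain and closes the ring. As drawn, no bond between the labelled atoms breaks outright. C3-C8 drops to a single bond, and C7-C3 rises to a double bond. The triple bond between C6 and N4 appears as a double bond in the ring, and the formal charges on N4 and C7 are gone. With its new bond, C8 has four single bonds, and it is the one ring atom outside both ring double bonds. At the reacting atoms, C6 carries the acetoxymethyl group, C3 a methyl group, C7 one hydrogen and C8 two hydrogens. Everything here is at B3LYP-D3(BJ)/def2-SVP in the gas phase, the geometries and harmonic frequencies too; the two reaction energies told here are taken between the reactant and the product, each at its lowest located minimum, as the product side's energy less the reactant side's; in this class one molecule becomes another. In electronic energy the reaction energy is -38.9 kcal/mol, with zero-point energy -37.1 kcal/mol: this step's correction comes to +1.8 kcal/mol. Zero-point energy is what vibrations hold even at absolute zero; as many molecules leave as entered, and what changes is how stiff the vibrations are. Over 14,077 computed steps of every class in which one molecule becomes another (up to 26 non-hydrogen atoms), the median correction is 0.0 kcal/mol, four in five from -0.9 kcal/mol to +1.8 kcal/mol; where no class is known, nothing is added to the electronic reaction energy; keep a margin of 1.8 kcal/mol. In this one class 99 steps are counted: median correction +1.9 kcal/mol, four fifths of them between +1.6 kcal/mol and +2.1 kcal/mol; the step told here stands inside that range. To estimate the reaction energy with zero-point energy of a further step of this class, add 1.9 kcal/mol to its electronic reaction energy and allow 0.3 kcal/mol, as far as that range reaches from the median; the two margins come from how far the corrections scatter; the error of the level itself is in neither. On this step the coarser rule adds nothing: -38.9 kcal/mol against -37.1 kcal/mol computed, 1.8 kcal/mol apart, inside the coarser rule's margin of 1.8 kcal/mol. By the class's rule the estimate is -38.9 kcal/mol plus 1.9 kcal/mol, or -37.0 kcal/mol: a gap of 0.1 kcal/mol to the computed -37.1 kcal/mol, inside that rule's margin of 0.3 kcal/mol; on this step the class's rule is the closer of the two. With the geometries unchanged, a better level, ωB97M-V/def2-TZVP, gives this step an electronic reaction energy of -46.6 kcal/mol.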